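Look at what sits on the reacting atoms in `C[c:11]1[n:4][n:6][cH:1][n:9][n:10]1.CS[CH:8]=[CH2:7]>>CS[C@H:8]1[C@:11]2(C)[N:4]=[N:6][C@@H:1]([N:9]=[N:10]2)[CH2:7]1`. As drawn, from left to right, this step is a Diels-Alder reaction of an azine with an alkene.

You have two molecules here, so take them in turn. One of them, `C[c:11]1[n:4][n:6][cH:1][n:9][n:10]1`, is a six-membered ring of four nitrogens and two carbons. The two carbons stand opposite each other: C11 carries a methyl group and C1 carries a hydrogen. Each has two ring nitrogens as neighbours, N4 and N10 at C11, N6 and N9 at C1. The other molecule, `[CH2:7]=[CH:8]SC`, is methyl vinyl sulfide. What sits on its double bond? C8 bears a hydrogen and the sulfur with its methyl group, and C7 is a methylene end.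

Which atom meets which? As drawn, C8 bonds to C11 and C7 bonds to C1, so the carbon with the sulfur meets the carbon with the methyl group. Two bonds form, C11-C8 and C1-C7, and no bond breaks. And the bonds of the ring? C11-N10, C11-N4, N9-C1 and N6-C1 each drop to a single bond, while N10-N9 and N4-N6 each rise to a double bond. In the alkene, C8-C7 drops to a single bond.

What is new in the product? It is a bicyclic cage with C11 and C1 as bridgeheads, joined by three bridges of two atoms each: N4 and N6, N10 and N9, C8 and C7. C11 keeps its methyl group, C1 keeps its hydrogen, and C8 keeps the sulfur.

Electronic energies in the gas phase, barriers from the separated molecules; both levels on geometries from B3LYP-D3(BJ)/def2-SVP. This step's barrier reads 8.7 kcal/mol at B3LYP-D3(BJ)/def2-SVP and 12.9 kcal/mol at B3LYP-D3(BJ)/def2-TZVP, a move by +4.2 kcal/mol. The 221 steps of its class computed alike show +4.3 kcal/mol in the median for that change, eight of ten between +3.6 kcal/mol and +5.5 kcal/mol: this step lies inside that span. What to allow for on a next step of this class computed alike: 1.2 kcal/mol around the barrier at B3LYP-D3(BJ)/def2-SVP with the class's median added, as in eight of ten or more of these steps. For this step the sum is 13.0 kcal/mol and the barrier at B3LYP-D3(BJ)/def2-TZVP 12.9 kcal/mol: 0.1 kcal/mol apart, within the allowance.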